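How high is the barrier of the step `COC(=O)[C:3]1=[C:4](C#N)[C:6](=[O:2])[C:8](=[O:5])[O:9]1>>COC(=O)[C:3]([C:4](C#N)=[C:6]=[O:2])=[O:9].[C-:8]#[O+:5]`, and what does that number stand for?

C3 carries the ester group and C4 the cyano group, and C3 and C4 share the ring double bond. C6 and C8 are neighbouring carbonyl carbons, with O2 on C6 and O5 on C8. O9 links C8 to C3. The drawn ring has five members. O9-C8 and C8-C6 break, so C8 departs with O5. O9-C3 rises to a double bond, C6-C4 rises to a double bond, and C4-C3 drops to a single bond.

As drawn, from left to right, this step is a loss of carbon monoxide from a furan-2,3-dione to an alpha-oxoketene.

The forecaster reasoned that opening the ring should partly pay for breaking two bonds. It thought that the new carbon-oxygen triple bond and the conjugated open chain should help as well. The forecaster argued that the cyano group and the ester group should ease the changes at C4 and O9. It judged that stretching two bonds at once would count against the step, and it expected the products to lie above the reactant in electronic energy.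

For the numbers that now enter, the level is ωB97M-V/def2-TZVP//B3LYP-D3(BJ)/def2-SVP in the gas phase, the energies are given in electronic energy and a barrier is counted from the reactant at its lowest located minimum, unless something else is named. The calculation finds a barrier of 25.7 kcal/mol at ωB97M-V/def2-TZVP//B3LYP-D3(BJ)/def2-SVP in the gas phase, in electronic energy, above the reactant at its lowest located minimum. The blind forecast of 33.0 kcal/mol for the barrier in electronic energy above the reactant at its lowest located minimum at ωB97M-V/def2-TZVP//B3LYP-D3(BJ)/def2-SVP in the gas phase proved 7.3 kcal/mol too high.

With zero-point energy, the step shows a barrier of 22.9 kcal/mol at ωB97M-V/def2-TZVP//B3LYP-D3(BJ)/def2-SVP in the gas phase, in electronic energy with zero-point energy, above the reactant at its lowest located minimum. Enthalpy comes next, with a barrier of 23.7 kcal/mol at ωB97M-V/def2-TZVP//B3LYP-D3(BJ)/def2-SVP in the gas phase, in enthalpy, above the reactant at its lowest located minimum.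

The free energy of activation is the difference in Gibbs free energy between the saddle point and the starting minimum, the quantity that enters the rate constant.

The harmonic treatment of the modes brings a barrier of 21.4 kcal/mol at ωB97M-V/def2-TZVP//B3LYP-D3(BJ)/def2-SVP in the gas phase, in free energy (harmonic, 1 atm), above the reactant at its lowest located minimum. The treatment of low modes after Grimme brings a barrier of 22.0 kcal/mol at ωB97M-V/def2-TZVP//B3LYP-D3(BJ)/def2-SVP in the gas phase, in free energy (low modes after Grimme, 1 atm), above the reactant at its lowest located minimum. Changing the standard state gives a barrier of 21.4 kcal/mol at ωB97M-V/def2-TZVP//B3LYP-D3(BJ)/def2-SVP in the gas phase, in free energy (harmonic, 1 M), above the reactant at its lowest located minimum and a barrier of 22.0 kcal/mol at ωB97M-V/def2-TZVP//B3LYP-D3(BJ)/def2-SVP in the gas phase, in free energy (low modes after Grimme, 1 M), above the reactant at its lowest located minimum.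

As for the starting point of the count, the path itself offers a zero, with a barrier of 25.7 kcal/mol at ωB97M-V/def2-TZVP//B3LYP-D3(BJ)/def2-SVP in the gas phase, in electronic energy, above the minimum at the reactant end of the path.

The step leads to the open-chain ketene and carbon monoxide. The path yields a reaction energy of 19.5 kcal/mol at B3LYP-D3(BJ)/def2-SVP in the gas phase, in electronic energy, between the minima at the two ends of the path. Its ends also show a reaction energy of 12.1 kcal/mol at ωB97M-V/def2-TZVP//B3LYP-D3(BJ)/def2-SVP in the gas phase, in electronic energy, between the minima at the two ends of the path. Next comes a reaction energy of 8.3 kcal/mol at ωB97M-V/def2-TZVP//B3LYP-D3(BJ)/def2-SVP in the gas phase, in electronic energy, between the separate, relaxed molecules of the two sides. The blind forecast of 6.0 kcal/mol for the reaction energy in electronic energy between the separate, relaxed molecules of the two sides at ωB97M-V/def2-TZVP//B3LYP-D3(BJ)/def2-SVP in the gas phase proved 2.3 kcal/mol too low.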